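What sits on the reacting atoms of this step, `C[C@@:9]1(C(F)F)[CH:4]=[CH:7][O:8]1>>C/[C:9](C(F)F)=[CH:4]/[CH:7]=[O:8]`? C9 carries a methyl group and a difluoromethyl group. With O8 and C4 as its ring neighbours it bears four different substituents, so it is a stereocentre. C4 and C7 each carry one hydrogen, and O8 carries nothing beyond its two ring bonds.

How is the reactant built? It is a four-membered ring of three carbons and one oxygen. C4 and C7 share the ring's double bond, O8 is bonded to both C7 and C9, and C9 is the one saturated ring atom.

Which bonds change on the way to the product `C/[C:9](=[CH:4]/[CH:7]=[O:8])C(F)F`? O8-C9 breaks and the ring opens. C7-C4 drops to a single bond, while O8-C7 rises to a double bond and C4-C9 rises to a double bond. One bond breaks and none forms, and three others change order. Two curved arrows connect the drawings: the pair of O8-C9 moves into O8-C7, and the second pair of C7-C4 moves into C4-C9.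

What has become of each atom in the open chain? C7 keeps its hydrogen and is now an aldehyde carbon, with O8 as its carbonyl oxygen. C4 keeps its hydrogen and is the inner carbon of the carbon-carbon double bond. C9 keeps its methyl and difluoromethyl groups and is no longer a stereocentre. As drawn, the methyl group stands trans to C7 across C4-C9, and the difluoromethyl group stands cis to it.

How high is the saddle point between these two structures?

Each number in a solvent rests on single points at the gas-phase geometries, in electronic energy at B3LYP-D3(BJ)/def2-SVP, and is set against the gas phase; the barrier is counted from the minimum at the reactant end of the path; up to 0.5 kcal/mol counts as about the same. The calculation finds for this ring opening a barrier of 24.8 kcal/mol in the gas phase. For acetonitrile, the conductor-like model lowers the barrier by 1.4 kcal/mol; SMD lowers it by 1.2 kcal/mol. For toluene, the conductor-like model lowers the barrier by 0.8 kcal/mol; SMD lowers it by 0.6 kcal/mol. Acetonitrile leaves the barrier 0.6 kcal/mol below where toluene leaves it, both in the conductor-like model.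

By charge is meant the IAO charge. The labelled atoms are C9, C4, C7 and O8 of the ring as drawn, where O8-C9 breaks, C7-C4 drops to a single bond, and O8-C7 and C4-C9 rise to double bonds. At the transition state the labelled atoms bear 0.19 e more charge, signs aside, than at the reactant end of the path. Take 100 steps computed alike whose labelled atoms bear over 0.10 e more charge, signs aside, at the transition state: acetonitrile in the conductor-like model lowers the barrier in 64 of them, leaves it about the same in 20 and raises it in 16; this step is among the 64 with the lower barrier; in SMD acetonitrile lowers this step's barrier.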